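`CC(C)[C:2]1=[C:1](Cl)[C:4](=[O:9])[C:5](=[O:10])[O:8]1>>CC(C)[C:2]([C:1](Cl)=[C:4]=[O:9])=[O:8].[C-:5]#[O+:10]`

`Cl[C:2]1=[C:1](Cl)[C:4](=[O:9])[C:5](=[O:10])[O:8]1>>[O+:10]#[C-:5].Cl[C:2](=[O:8])[C:1](Cl)=[C:4]=[O:9]`

As drawn, from left to right, either reaction is a loss of carbon monoxide from a furan-2,3-dione to an alpha-oxoketene.

Same in the isopropyl member and the chloro member: a five-membered ring of four carbons and one oxygen, with two neighbouring carbonyl groups. Going round by label: C1 carries a chlorine and is double-bonded to C2, C4 holds the carbonyl oxygen O9, C5 holds the carbonyl oxygen O10, and the ring oxygen O8 links C5 to C2. The bond changes are the same in both. Two bonds break, O8-C5 and C5-C4, and no new bond forms between atoms that were apart. That frees C5 with O10 as carbon monoxide, and C5-O10 rises to a triple bond. Inside the remaining chain, O8-C2 rises to a double bond, C4-C1 rises to a double bond, and C1-C2 drops to a single bond. The one changed group stands on C2: an isopropyl group in the isopropyl member, a chlorine in the chloro member. It sits directly on an atom whose bonds change order, and that atom is bonded to O8, one end of the breaking O8-C5 bond. Products in both: carbon monoxide and an open chain in which C2 is a carbonyl carbon bearing that group, bonded to C1, which keeps its chlorine and forms the ketene unit with C4 and O9.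

Both members' barriers are counted from the reactant at its lowest located minimum; no structure is optimised anew in the solvent model: the geometries are the gas-phase ones; the kind of energy and the level stay the same throughout: electronic energy, at B3LYP-D3(BJ)/def2-SVP; at 1.0 kcal/mol or less a gap counts as too close to call.

The isopropyl member's barrier stands at 30.7 kcal/mol and the chloro member's at 21.6 kcal/mol in the gas phase; the chloro member's is the lower by 9.1 kcal/mol.

In a conductor-like polarizable continuum model of toluene the barrier is 32.6 kcal/mol for the isopropyl member and 22.5 kcal/mol for the chloro member; the gap is 10.1 kcal/mol, and the lower barrier is the chloro member's.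

Going from the gas phase to the conductor-like model of toluene, the barrier of the isopropyl member moves by +1.9 kcal/mol, that of the chloro member by +0.9 kcal/mol; with its sign, as the chloro member's barrier less the isopropyl member's, the gap reads -9.1 kcal/mol and then -10.1 kcal/mol: a move of 1.0 kcal/mol.

With 345 pairs of 238 reactions of this class counted, by size, the median move is 1.6 kcal/mol for a barrier and 0.2 kcal/mol for a gap, and eight gaps of ten move by 0.5 kcal/mol or less; the order that is called in the gas phase, in 196 pairs, stands in the conductor-like model of toluene in 185, is turned round in none and is too close to call in 11; this pair is among those counted.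

Where a further pair of the class comes in, the gap in the conductor-like model of toluene is usually found within 0.5 kcal/mol of the gap in the gas phase; against a gap's 0.2 kcal/mol, a barrier's own median move is 1.6 kcal/mol: twice as much or more; these numbers are on the change of medium alone, not on how true the continuum model is.

For this pair the gap's move is 1.0 kcal/mol: beyond the 0.5 kcal/mol that covers eight cases of ten; and the order stands: the lower barrier is the chloro member's in the gas phase and in the conductor-like model of toluene.

How often such an estimate holds was counted on some computed cases of the class; for further cases it may hold less often.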